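`C[Se@@:8]([CH2:9][C:5](c1ccc(Cl)cc1)=[CH2:1])=[O:4]`

Notes to self, one selenoxide step. As drawn, selenium Se8 carries three groups: a methyl group, the oxygen O4 on a double bond, and the methylene carbon C9. C9 is joined to C5, an alkene carbon that bears a para-chlorophenyl ring and the double bond out to the methylene end C1. So C9 is the allylic carbon, standing between selenium and the alkene, and O4 and C1 lie at the two far ends of the reacting chain.

The whole reaction as drawn: `C[Se@@:8]([CH2:9][C:5](c1ccc(Cl)cc1)=[CH2:1])=[O:4]>>C[Se:8][O:4][CH2:1][C:5](c1ccc(Cl)cc1)=[CH2:9]`.

As drawn, from left to right, this step is a [2,3]-sigmatropic rearrangement of an allylic sulfoxide or selenoxide (the Mislow-Evans type).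

The reactant `[CH2:1]=[C:5]([CH2:9][Se@:8](C)=[O:4])c1ccc(Cl)cc1` is drawn with a defined configuration at Se8, and the product `[CH2:9]=[C:5]([CH2:1][O:4][Se:8]C)c1ccc(Cl)cc1` has no stereo mark there. The two sides hold the same atoms, so the two are isomers. One bond forms and one breaks: C1-O4 forms, and C9-Se8 breaks. Three further bonds change order: C5-C9 rises to a double bond, C1-C5 drops to a single bond, and Se8-O4 drops to a single bond. O4 stays attached to Se8 across the step, the methyl group stays on Se8, and the para-chlorophenyl ring stays on C5. At the saddle point the reacting atoms C1, C5, C9, Se8 and O4 form a ring of five atoms. New in the product is the C1-O4 bond: C1 now bears oxygen, Se8 bears just the methyl group and O4, and C9 is now the methylene end of the alkene.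

Gas phase, electronic energies, barriers from the reactant at its lowest located minimum; the geometries come from B3LYP-D3(BJ)/def2-SVP. +2.0 kcal/mol: by so much this step's barrier moves from B3LYP-D3(BJ)/def2-SVP, 10.9 kcal/mol, to B3LYP-D3(BJ)/def2-TZVP, 12.9 kcal/mol. Over 63 steps of the class, computed alike, that change has a median of +5.6 kcal/mol; its middle eight tenths run from +2.4 kcal/mol to +6.9 kcal/mol: this step lies under the lower end of that span. A next step of this class computed alike: its barrier at B3LYP-D3(BJ)/def2-SVP plus the class's median, give or take 3.2 kcal/mol, is what to expect at B3LYP-D3(BJ)/def2-TZVP: it held in eight of ten or more of these steps. On this step itself 10.9 kcal/mol with the median added gives 16.5 kcal/mol, 3.6 kcal/mol from the 12.9 kcal/mol at B3LYP-D3(BJ)/def2-TZVP: outside that allowance; with nothing added the two barriers lie 2.0 kcal/mol apart; this step is one of the 63 steps counted.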